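Between which labelled atoms is a bond made or broken in `COC(=O)c1ccc[c:4]([N:1]=[N+:3]=[N-:9])[n:6]1>>COC(=O)c1ccc[c:4]2[n:1][n:3][n:9][n:6]12`, and how high is the barrier?

As drawn, from left to right, this step is an azide-tetrazole ring closure.

Start with the bonds. The one bond to make is N6-N9, and no bond is drawn as breaking. In `COC(=O)c1ccc[c:4]([N:1]=[N+:3]=[N-:9])[n:6]1`, N9 is the terminal nitrogen of the azide chain and carries the formal negative charge, while N3 in the middle of the chain carries the formal positive charge. N6 is the nitrogen of the pyridine ring. The chain runs from C4 through N1 and N3 to N9, and C4 is bonded directly to N6, so joining N9 to N6 closes a ring. The other ring neighbour of N6 bears the methyl ester group. New in `COC(=O)c1ccc[c:4]2[n:1][n:3][n:9][n:6]12` is a five-membered ring of C4, N1, N3, N9 and N6, fused to the six-membered ring along C4-N6. C4-N1 gains double-bond character, N6 now bears three ring bonds, and the formal charges on N3 and N9 are gone.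

Gas phase, electronic energies, barriers from the reactant at its lowest located minimum; the geometries come from B3LYP-D3(BJ)/def2-SVP. Between M06-2X/def2-TZVP and ωB97M-V/def2-TZVP this step's barrier moves by -3.5 kcal/mol: from 23.8 kcal/mol to 20.3 kcal/mol. In its class 430 steps are computed alike, median move -3.4 kcal/mol; eight of ten are found in the span from -3.6 kcal/mol to -2.9 kcal/mol: this step lies inside that span. For a next step computed alike, put the ωB97M-V/def2-TZVP barrier at the M06-2X/def2-TZVP barrier plus the class's median, allowance 0.5 kcal/mol: among the steps counted the allowance covered eight of ten or more. Left as they are, this step's two barriers are 3.5 kcal/mol apart; adding the median gives 20.4 kcal/mol and leaves 0.1 kcal/mol: within the allowance. The 430 steps counted include this step.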